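On seeing the open chain `C=C(N=O)/C(N)=C\N` and the ring `C=C1[C@@H](N)C(N)=[N+]1[O-]`, the forecaster thought that this step would be no simple ring closure. The labelled reaction is `C=[C:9]([N:5]=[O:3])/[C:8](N)=[CH:7]\N>>C=[C:9]1[N+:5]([O-:3])=[C:8](N)[C@@H:7]1N`. As drawn, the nitroso group sits on C9, which also carries the exocyclic methylene group and is joined to C8. C8 bears an amino group and is doubly bonded to C7, which bears the second amino group. In the product a four-membered ring contains N5, C8, C7 and C9, with N5 formally positive and O3 formally negative. To get there, C8-N5 forms, C9-C7 forms and C9-C8 breaks.

The forecaster reasoned that a bond between two trigonal carbons would have to be severed in the same event in which the new bonds are made. It reasoned that a ring of four atoms with a nitrone inside it would be a high-energy product. From both points the forecaster expected a barrier well above that of an ordinary electrocyclization. The two amino groups were expected to help, that on C8 by pushing C8 toward N5 and that on C7 by pushing C7 toward C9, though this pairing is mistaken, since an amino group on an alkene makes the far carbon nucleophilic rather than its own. The forecaster judged that this help would modulate the barrier and would fall short of rescuing the step. The forecaster argued that a high-energy product and substantial bond breaking should place the transition state late. The forecaster therefore pictured C9-C7 as fairly short there, and it pictured C9-C8 as already well stretched.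

The geometry of the saddle point comes first. In the reactant minimum the optimised structure has C9-C8 measuring 1.48 Å at the reactant end of the path. At the saddle point the same contact appears as C9-C8 measuring 1.57 Å at the transition state. On this distance, the forecast of 2.15 Å for C9-C8 was 0.58 Å too long. The closing contact is found as C9-C7 measuring 2.12 Å, and it ends as C9-C7 measuring 1.55 Å at the product end of the path. The blind forecast of 2.05 Å for C9-C7 at the transition state was 0.07 Å too short, which counts as a hit. The third contact of the ring is C8-N5 measuring 1.45 Å, against C8-N5 measuring 1.33 Å at the product end of the path.

How far each bond has come is a question for the bond orders. Here by bond order is meant the Wiberg bond order in the IAO basis, by charge the IAO charge, at B3LYP-D3(BJ)/def2-SVP. The nitrogen contact shows up as C8-N5 with a bond order of 0.90 at the transition state, and C8-N5 has made 66% of its change in bond order. For the two carbon-carbon contacts, C9-C7 has made 34% of its change in bond order, while C9-C8 has made 38% of its change in bond order. In sequence, along the path C8-N5 changes before C9-C7, and along the path C9-C7 and C9-C8 change together. The path has a single stage. The two bonds that only change their order stand at N5-O3 with a bond order of 1.16 at the transition state and C8-C7 with a bond order of 1.10. The migrating carbon carries a charge of -0.03 e on C8 at the reactant end of the path and a charge of 0.22 e on C8 at the transition state. Over the whole set, the three forming and breaking bonds have made 46% of their change in bond order on average. As to the place of the saddle point on the path, the blind forecast that the transition state would be late does not hold: the transition state is central.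

The energies remain. For these, the level is ωB97M-V/def2-TZVP//B3LYP-D3(BJ)/def2-SVP in the gas phase and the energies are given in electronic energy, unless something else is named; a barrier is counted from the minimum at the reactant end of the path. Between the two minima the calculation finds a reaction energy of -6.6 kcal/mol in electronic energy between the minima at the two ends of the path at ωB97M-V/def2-TZVP//B3LYP-D3(BJ)/def2-SVP in the gas phase. At this level the product thus lies below the reactant minimum, contrary to the forecaster's expectation of a high-energy product. The climb to the saddle point comes out as a 66.5 kcal/mol barrier in electronic energy above the minimum at the reactant end of the path at ωB97M-V/def2-TZVP//B3LYP-D3(BJ)/def2-SVP in the gas phase. Against this value, the blind forecast of 45.0 kcal/mol for the barrier in electronic energy above the minimum at the reactant end of the path at ωB97M-V/def2-TZVP//B3LYP-D3(BJ)/def2-SVP in the gas phase was 21.5 kcal/mol too low.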